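`CC(C)(C)[C:3]([CH:4]=[CH2:1])=[CH2:7].FC[CH:6]=[O:8]`

Let us begin at the board with the ring of six reacting atoms at the saddle point, C1, C4, C3, C7, C6 and O8, and write the whole reaction beside it: `CC(C)(C)[C:3]([CH:4]=[CH2:1])=[CH2:7].FC[CH:6]=[O:8]>>CC(C)(C)[C:3]1=[CH:4][CH2:1][O:8][C@H:6](CF)[CH2:7]1`.

As drawn, from left to right, this step is a hetero-Diels-Alder reaction of a diene with a heterodienophile.

We read the drawing from left to right. The four-carbon chain runs C1, C4, C3, C7, with a tert-butyl group on C3, and C1 and C7 are its two methylene ends. In the partner, the carbonyl carbon C6 carries a fluoromethyl group and is double-bonded to O8. Two bonds form: C7-C6 and C1-O8. C3-C4 rises to a double bond. C7-C3 drops to a single bond, C4-C1 drops to a single bond, and C6-O8 drops to a single bond.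

Now to the energies. We take the saddle point and the minima on both sides as optimised at B3LYP-D3(BJ)/def2-SVP, and every other level on our board is a single point on those structures. Two questions stand open. How high is the barrier at each level, and how large is the reaction energy at each?

Unless the sentence names something else, read every energy as electronic energy at B3LYP-D3(BJ)/def2-SVP in the gas phase and every barrier as measured from the separated molecules.

We start with the level of the geometry, where the calculation gives a barrier of 13.6 kcal/mol above the separated molecules, in electronic energy at B3LYP-D3(BJ)/def2-SVP in the gas phase. The overall step comes with a -34.7 kcal/mol reaction energy between the separate, relaxed molecules of the two sides, in electronic energy at B3LYP-D3(BJ)/def2-SVP in the gas phase.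

Next we write up the level that differs from the geometry's own in its basis set alone. Here the saddle point stands at a barrier of 13.0 kcal/mol above the separated molecules, in electronic energy at B3LYP-D3(BJ)/6-31G(d)//B3LYP-D3(BJ)/def2-SVP in the gas phase. The two sides of the reaction are separated by a -34.2 kcal/mol reaction energy between the separate, relaxed molecules of the two sides, in electronic energy at B3LYP-D3(BJ)/6-31G(d)//B3LYP-D3(BJ)/def2-SVP in the gas phase. What is the shift in the barrier? Going from B3LYP-D3(BJ)/def2-SVP to B3LYP-D3(BJ)/6-31G(d)//B3LYP-D3(BJ)/def2-SVP, in electronic energy in the gas phase, moves the barrier, counted from the separated molecules, by 0.6 kcal/mol: the two values count as about the same.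

Now we change the name of the method on the board, and the basis set with it. The calculation arrives at a barrier of 19.3 kcal/mol above the separated molecules, in electronic energy at M06-2X/6-311+G(d,p)//B3LYP-D3(BJ)/def2-SVP in the gas phase. For the overall step, we write down a -34.9 kcal/mol reaction energy between the separate, relaxed molecules of the two sides, in electronic energy at M06-2X/6-311+G(d,p)//B3LYP-D3(BJ)/def2-SVP in the gas phase. And the shift? Going from B3LYP-D3(BJ)/def2-SVP to M06-2X/6-311+G(d,p)//B3LYP-D3(BJ)/def2-SVP, in electronic energy in the gas phase, raises the barrier, counted from the separated molecules, by 5.7 kcal/mol.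

One level remains, and it shares its basis set with the level of the geometry. On those same structures we find a barrier of 18.0 kcal/mol above the separated molecules, in electronic energy at ωB97X-D/def2-SVP//B3LYP-D3(BJ)/def2-SVP in the gas phase. The overall step carries a -39.5 kcal/mol reaction energy between the separate, relaxed molecules of the two sides, in electronic energy at ωB97X-D/def2-SVP//B3LYP-D3(BJ)/def2-SVP in the gas phase. We close the column with the shift: going from B3LYP-D3(BJ)/def2-SVP to ωB97X-D/def2-SVP//B3LYP-D3(BJ)/def2-SVP, in electronic energy in the gas phase, raises the barrier, counted from the separated molecules, by 4.4 kcal/mol.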